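Take the forecaster's first look at this step with me: `c1cc2ccccc2nc1CC[c:2]1nc2cc(C)nn2[c:4]([cH:8]1)O.F[C:3](F)F>>O[C:4]1[C@@H:8]([C:3](F)(F)F)[C:2](CCc2nc3c(cc2)cccc3)=Nc2n1nc(C)c2`. The forecaster thought of a lone radical adding to a ring carbon of a nitrogen-rich bicycle. As drawn, the step is an attack of a small carbon radical at a ring carbon of a six-membered aromatic ring.

What can you read off the drawing? The substrate has a six-membered ring that carries the hydroxyl group on C4 and the side chain on C2, and C8 stands between those two carbons with its hydrogen. One new bond appears in the product, C8-C3, and there C8 carries the trifluoromethyl group.

What would a forecaster make of C8? The forecaster reasoned that C8 should behave like the nucleophilic carbon of an enol. It argued that the hydroxyl oxygen and the bridgehead nitrogen should push electron density onto that carbon. The forecaster pictured the radical as strongly electrophilic. It expected a polar match, and it expected partial charge transfer from the ring to stabilise the transition state.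

And the driving force? The forecaster judged that the strong new carbon-carbon bond should repay the cost to the ring. How should the transition state look, then? The forecaster inferred an early transition state with little pyramidalisation at C8. It expected the forming bond to stay long there. The forecaster concluded that the barrier should be positive but that the reactive radical and the polar match should keep it down.

What does the calculation say about the energy? Here is the convention: the measure is gas-phase electronic energy, from the separated molecules. Behind geometries and energies stands a neural network potential named OrbMol v2. Across the whole step the computation gives a -20.3 kcal/mol reaction energy, between the isolated, relaxed molecules of both sides. The climb itself comes out as a barrier of 3.1 kcal/mol. The blind guess of 2.0 kcal/mol for the barrier lay 1.1 kcal/mol too low. The path was traced from one initial conformer.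

Now look at the two ring bonds at C8, which you saw drawn in the substrate. The optimised structures show C8-C4 measuring 1.36 Å at the start of the path, C8-C4 at 1.38 Å at the saddle point and C8-C4 at 1.48 Å in the path's last minimum. On the other side of C8, the calculation places C2-C8 at 1.42 Å in the path's first minimum, C2-C8 at 1.45 Å at the saddle and C2-C8 at 1.53 Å at the path's product end.

And the new bond? The computed geometries have a C8-C3 separation of 1.54 Å at the path's product end and C8-C3 at 2.20 Å in the transition state. The guess of 2.34 Å for C8-C3 lay 0.14 Å too long. The potential was trained to match ωB97M-V in def2-TZVPD. A shift fitted to DFT on related steps raised the energy of the separated reactants by four tenths of a kcal/mol.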